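Which bonds have to be made and broken in `COC(=O)CC[C@@:8]1([O:9]C)[N:6]=[N:3]1>>COC(=O)CC[C:8][O:9]C.[N:6]#[N:3]`, and what stands on each side of the step? As drawn, from left to right, this step is a loss of dinitrogen from a diazirine to a carbene. C8-N6 and C8-N3 break, and no bond forms between atoms that were apart. The reactant, `COC(=O)CC[C:8]1([O:9]C)[N:6]=[N:3]1`, is a diazirine: a three-membered ring of one carbon and two nitrogen atoms, with a double bond between the nitrogens. N6 and N3 are those nitrogens and bear no substituent. The ring carbon, C8, bears two further groups. One is a methoxy group, attached through O9. The other is a chain of two methylene groups that ends in a methyl ester group. On the product side stand two separate molecules, and each is drawn with no formal charge. One, `C[O:9][C:8]CCC(=O)OC`, is the carbene, in which C8 has two neighbours, O9 and a methylene carbon of the chain. The other, `[N:6]#[N:3]`, is dinitrogen, made up of N6 and N3 with their bond drawn triple. One set of geometries, optimised at B3LYP-D3(BJ)/def2-SVP, serves both levels; the energies are electronic, in the gas phase; by reaction energy is meant the difference between the separate, relaxed molecules of the two sides. For this step the calculation gives a reaction energy of -5.7 kcal/mol at M06-2X/def2-TZVP and of -8.5 kcal/mol at ωB97M-V/def2-TZVP; that is a shift of -2.8 kcal/mol. For this class (107 counted steps), the shift has a median of -2.6 kcal/mol, eight of ten from -2.9 kcal/mol to -1.8 kcal/mol; among those counted, this step lies inside that span. Given a further step of the class, its reaction energy at M06-2X/def2-TZVP less 2.6 kcal/mol stands for the one at ωB97M-V/def2-TZVP, allowing 0.8 kcal/mol, that span's farthest reach from its median; it is the shift's spread that the margin measures: how near either level comes to the true value is another matter. Applied to this step, the rule turns -5.7 kcal/mol into -8.3 kcal/mol (less 2.6 kcal/mol), against -8.5 kcal/mol at ωB97M-V/def2-TZVP; the difference, 0.2 kcal/mol, is inside the margin.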